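What does the drawing settle before any number is brought in? The reaction is `C[CH2:8][OH:7].Clc1ccccc1[C:9](C1CC1)=[O:6]>>C[CH:8]=[O:7].Clc1ccccc1[C@@H:9](C1CC1)[OH:6]`. C9 is the carbonyl carbon of the ketone `[O:6]=[C:9](c1ccccc1Cl)C1CC1`, and it bears a cyclopropyl ring and an aryl ring. The second ketone, `[O:6]=[C:9](c1ccc(F)cc1)C1CC1`, differs in the aryl ring and in nothing else. In the 2-chlorophenyl group the chlorine stands on the ring atom next to the one bonded to C9. In the 4-fluorophenyl group the fluorine stands on the ring atom opposite. The group that varies therefore sits directly on C9, a reacting atom, while neither halogen sits on one. On the ethanol side, C8 bears a methyl group and O7 bears H7. H8-C9 and H7-O6 form; H8-C8 and O7-H7 break.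

What would one expect from that alone? The forecaster reasoned that the barrier would depend mainly on how easily C9 takes up H8. It expected the para fluorine to give back much of what it withdraws, which would leave C9 weakly activated. The forecaster expected the ortho chlorine to withdraw more strongly at close range. That chlorine should also twist the ring partly out of the carbonyl plane, and this would remove some ground-state conjugation. The forecaster judged that any cost of bringing ethanol past the chlorine would be outweighed. The forecaster concluded that the 2-chlorophenyl member would have the lower barrier, and it guessed a figure for the gap.

What follows is electronic energy at ωB97M-V/def2-TZVP on geometries from B3LYP-D3(BJ)/def2-SVP in the gas phase, with each barrier counted from the separated molecules, wherever nothing else is named. Concerning the direction of the effect, the blind forecast that the 2-chlorophenyl member would have the lower barrier holds: the barrier in electronic energy above the separated molecules at ωB97M-V/def2-TZVP//B3LYP-D3(BJ)/def2-SVP in the gas phase for the 4-fluorophenyl member, 30.8 kcal/mol, is higher than that for the 2-chlorophenyl member, 27.3 kcal/mol. The blind forecast of 1.5 kcal/mol for the gap by which the 2-chlorophenyl member would lie below the other, both barriers taken in electronic energy above the separated molecules at ωB97M-V/def2-TZVP//B3LYP-D3(BJ)/def2-SVP in the gas phase, came out 2.0 kcal/mol too small, which counts as a hit.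

What does exchanging the aryl group do to the barrier? The barrier in electronic energy above the separated molecules at ωB97M-V/def2-TZVP//B3LYP-D3(BJ)/def2-SVP in the gas phase of the 4-fluorophenyl member lies 3.5 kcal/mol above that of the 2-chlorophenyl member.

The next thing to know is what each transition state looks like, and a claim about progress needs a measure: the bond orders are of Wiberg's kind, in the IAO basis, at B3LYP-D3(BJ)/def2-SVP. The transition state is central in both members.

Begin at C9, the atom that bears the varied group, with H8 between C8 and C9. The 2-chlorophenyl structure has 1.34 Å for H8-C9 and 1.18 Å for H7-O6 and 1.34 Å for H8-C8 and 1.20 Å for O7-H7 at the transition state of the 2-chlorophenyl member. The 4-fluorophenyl structure has 1.35 Å for H8-C9 and 1.15 Å for H7-O6 and 1.34 Å for H8-C8 and 1.25 Å for O7-H7 at the transition state of the 4-fluorophenyl member. The two members are about the same in the H8-C9 distance, the H8-C8 distance, the mean share of their change in bond order that the four forming and breaking bonds have made and the synchronicity, all at the transition state.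

What about H7, between O7 and O6? O7-H7 at the transition state of the 2-chlorophenyl member, 1.20 Å, is shorter than that bond at the transition state of the 4-fluorophenyl member, 1.25 Å. On the side of O6, the calculation has H7-O6 at 1.18 Å at the transition state of the 2-chlorophenyl member and H7-O6 at 1.15 Å at the transition state of the 4-fluorophenyl member.

Does any bond stand out within a single member? At the transition state of the 2-chlorophenyl member, H8-C9, H7-O6, H8-C8 and O7-H7 are about equally far along. At the transition state of the 4-fluorophenyl member, H8-C8 and H8-C9 are about equally far along. For the other hydrogen, H7-O6 and O7-H7 are about equally far along at the transition state of the 4-fluorophenyl member.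

Where does each member end up? The reaction energy in electronic energy between the separate, relaxed molecules of the two sides at ωB97M-V/def2-TZVP//B3LYP-D3(BJ)/def2-SVP in the gas phase for the 2-chlorophenyl member, 3.3 kcal/mol, is lower than that for the 4-fluorophenyl member, 7.0 kcal/mol.

A second pair of barriers remains to be seen. The barrier in electronic energy above the separated molecules at B3LYP-D3(BJ)/def2-SVP in the gas phase for the 4-fluorophenyl member, 22.4 kcal/mol, is higher than that for the 2-chlorophenyl member, 17.8 kcal/mol.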